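`N#C[C:3]1=[CH:8]CC[CH:7]=[CH:9]1.C[C:1]#[C:4]C#N>>C[C:1]1=[C:4](C#N)[C@H:8]2CC[C@@H:7]1[CH:9]=[C:3]2C#N`

`C[C:3]1=[CH:8]CC[CH:7]=[CH:9]1.C[C:1]#[C:4]C#N>>C[C:3]1=[CH:9][C@@H:7]2CC[C@H:8]1[C:4](C#N)=[C:1]2C`

One class holds both reactions shown: taken from left to right as drawn, either one is a Diels-Alder reaction with an alkyne as the dienophile.

The cyano member and the methyl member start from the same alkyne, with a methyl group on C1 and a cyano group on C4. Both also start from the same six-membered carbon ring, in which the double bonds C8-C3 and C9-C7 are linked through C3-C9, and two methylene groups complete the ring between C8 and C7. Each left-hand side is these two separate molecules; each right-hand side is one bridged bicyclic molecule. The right-hand side of both reactions has two new single bonds, C8-C4 and C7-C1. C8-C3 drops to a single bond, and C9-C7 drops to a single bond. C3-C9 rises to a double bond. C4-C1 is a triple bond on the left and a double bond on the right. The one group that differs stands on C3: a cyano group in the cyano member, a methyl group in the methyl member. It stands on C3 on both sides, directly on an atom whose bonds change. That places it next to C8, which carries the new bond to C4, and two bonds away from C7, which carries the new bond to C1.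

Reaction energies are ranked with their signs, the more negative being the lower, and not ranked at 1.0 kcal/mol or less apart; in the solvent model no structure is relaxed again: reactants and products stand as optimised in the gas phase; a reaction energy is, for both members, the difference between the separate, relaxed molecules of the two sides, left-hand side subtracted from right-hand side; what is compared throughout is the electronic reaction energy at B3LYP-D3(BJ)/def2-SVP.

In the gas phase, -51.3 kcal/mol is computed as the reaction energy of the cyano member, -52.6 kcal/mol as that of the methyl member, so that the methyl member lies 1.3 kcal/mol lower.

The reaction energies in a conductor-like polarizable continuum model of acetonitrile are -51.2 kcal/mol (the cyano member) and -52.1 kcal/mol (the methyl member): too close to call, the difference being 0.9 kcal/mol.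

On paper, the methyl member's reaction forwards and the cyano member's backwards add up to an exchange, whose energy is the methyl member's reaction energy less the cyano member's.

Between the gas phase and the conductor-like model of acetonitrile the shifts in reaction energy are +0.1 kcal/mol for the cyano member, +0.5 kcal/mol for the methyl member; that takes the difference from -1.3 kcal/mol to -0.9 kcal/mol: a change of 0.4 kcal/mol.

In this class, where 112 pairs of 157 reactions are counted, the median shift of a reaction energy is 1.0 kcal/mol in size, the median change of a difference 0.4 kcal/mol; eight in ten differences change by 0.9 kcal/mol or less; a lower member is named in the gas phase in 92 pairs; in the conductor-like model of acetonitrile that member stays lower in 84, gives way in none, and the call is too close in 8; this pair is one of the pairs counted for the class.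

For one more pair from the class, the difference in the conductor-like model of acetonitrile can be put equal to the one in the gas phase, a rule that is off by 0.9 kcal/mol or less eight times out of ten; the lower member stays the lower in 84 of 92 pairs that can be ranked; for a single reaction energy the median shift is 1.0 kcal/mol: at least twice a difference's 0.4 kcal/mol; what is measured is the change of medium, not the error of the continuum model.

The rule, applied to this pair, misses by 0.4 kcal/mol, within the 0.9 kcal/mol allowed; in the gas phase the lower reaction energy belongs to the methyl member; in the conductor-like model of acetonitrile the call is too close.

How often such an estimate holds was counted on some computed cases of the class; for further cases it may hold less often.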